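The forecaster could see the drawn structures, the bonds that change, the level and the medium, and not one number of the calculation. The reaction on the page is `CS/[CH:8]=[CH:3]/[CH:6]=[CH2:4].c1cc(C[CH:9]=[O:5])ccn1>>CS[C@@H:8]1[CH:3]=[CH:6][CH2:4][O:5][C@@H:9]1Cc1ccncc1`. The step drawn here, read from left to right, is a hetero-Diels-Alder reaction of a diene with a heterodienophile. Partner A is `[CH2:4]=[CH:6]/[CH:3]=[CH:8]/SC`, which bears C3, C4, C6 and C8, and partner B is `[O:5]=[CH:9]Cc1ccncc1`, which bears O5 and C9.

Start with what the drawing gives a chemist. A methylthio group stands on C8, at one end of the diene chain, and the other end, C4, is a bare methylene. Partner B carries an aldehyde group, C9 double-bonded to O5, joined through a methylene to a pyridine ring. Two bonds form, C8-C9 and C4-O5, and a ring of six atoms closes. On the drawing C3-C6 rises to a double bond, while C8-C3, C6-C4 and C9-O5 each drop to a single bond.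

The forecaster reasoned that the sulfur lone pair would raise the occupied frontier orbital of the diene. It then mistook C8 for the nucleophilic end, which with the sulfur donor on C8 is the far carbon, C4, and it reasoned that C9 would be the electrophilic end of the carbonyl group. The forecaster expected C8-C9 to be well formed at the transition state. It expected C4-O5 to trail clearly, with the carbonyl oxygen a poor partner for the unsubstituted end of the diene. The forecaster thought the addition of a plain aldehyde would be demanding. It reasoned that the sulfur would offset some of that cost. It guessed a figure for the barrier from those two points. The forecaster judged the transition state central overall from one bond well formed and the other barely started.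

Now the optimised structure, beginning with the carbon end of the new ring. The saddle point has C8-C9 measuring 2.09 Å at the transition state. The forecast of 2.10 Å for C8-C9 proved 0.01 Å too long, which counts as a hit. At the oxygen end the calculation has C4-O5 measuring 1.96 Å. The forecast of 2.45 Å for C4-O5 proved 0.49 Å too long. For scale, the finished ring has C8-C9 measuring 1.55 Å at the product end of the path and C4-O5 measuring 1.42 Å.

Lengths are one yardstick, and bond orders are another. In what comes now, by bond order is meant the Wiberg bond order in the IAO basis, by charge the IAO charge, at B3LYP-D3(BJ)/def2-SVP. Inside the old diene chain the saddle point shows a bond order of 1.46 for C3-C6 at the transition state, a bond order of 1.36 for C8-C3 and a bond order of 1.42 for C6-C4. The carbonyl bond stands at a bond order of 1.42 for C9-O5. For the new bonds, the bond order of C8-C9 at the transition state, 0.45, and that of C4-O5, 0.40, are about the same. C8-C9 has covered 46% of the way to its product bond order at the transition state, and C4-O5 has covered 42% of the way to its product bond order. On average the two forming bonds stand at 44% of their change in bond order. The blind forecast that the transition state would be central holds: the transition state is central.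

Following the whole route from start to end, the path runs in one stage, and along the path C8-C9 and C4-O5 change together. Electrons move between the molecules on the way up: partner A has given up 0.21 e of charge at the transition state, and partner B has taken up 0.21 e of charge at the transition state. Turning to the orbitals, the gap from the HOMO of partner A to the LUMO of partner B at B3LYP-D3(BJ)/def2-SVP, 4.5 eV, is smaller than the gap from the HOMO of partner B to the LUMO of partner A at B3LYP-D3(BJ)/def2-SVP, 5.9 eV.

That leaves the energies. The level is B3LYP-D3(BJ)/def2-TZVP//B3LYP-D3(BJ)/def2-SVP in the gas phase, the energies are given in electronic energy with zero-point energy and a barrier is counted from the separated molecules, unless something else is named. Bending both molecules into their saddle-point shapes has a price, and the electronic distortion energy of partner A at B3LYP-D3(BJ)/def2-SVP in the gas phase, 28.3 kcal/mol, is larger than that of partner B, 14.9 kcal/mol. Against that price stands an electronic interaction energy of -26.3 kcal/mol between the two distorted partners at the transition state at B3LYP-D3(BJ)/def2-SVP in the gas phase. The balance of the whole step is a -14.5 kcal/mol reaction energy at B3LYP-D3(BJ)/def2-TZVP//B3LYP-D3(BJ)/def2-SVP in the gas phase, in electronic energy with zero-point energy, between the separate, relaxed molecules of the two sides.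

Two barriers remain to read. The raw figure is a barrier of 16.8 kcal/mol at B3LYP-D3(BJ)/def2-SVP in the gas phase, in electronic energy, above the separated molecules. The figure for the climb itself is a barrier of 24.6 kcal/mol at B3LYP-D3(BJ)/def2-TZVP//B3LYP-D3(BJ)/def2-SVP in the gas phase, in electronic energy with zero-point energy, above the separated molecules. The blind forecast of 22.0 kcal/mol for the barrier in electronic energy with zero-point energy above the separated molecules at B3LYP-D3(BJ)/def2-TZVP//B3LYP-D3(BJ)/def2-SVP in the gas phase proved 2.6 kcal/mol too low. With the geometries unchanged, a better level, ωB97M-V/def2-TZVP, gives this step a reaction energy of -23.1 kcal/mol with zero-point energy.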